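You are looking at what the forecaster saw: `o1c2c([c:2]([O-:7])c(-c3nc(ncc3)NC#N)cc2c(cc1=O)CCCC)C.[Br:5][CH2:3]c1ccc(F)cc1>>c1c(-c2cc3c(CCCC)cc(=O)oc3c(C)[c:2]2[O:7][CH2:3]c2ccc(cc2)F)nc(NC#N)nc1.[Br-:5]`. What came to its mind at once? The forecaster thought of one backside attack, with O7 coming in on C3 and bromide expelled. In kind, the step is a substitution of halide by an aryloxide.

Read the drawing with me. O7 is bonded to C2 and bears the negative charge, and the ring carbons on either side of C2 carry a methyl group and a pyrimidine ring. C3 is the methylene carbon of the fluorobenzyl bromide, bonded to Br5, with the fluorine para on the ring. As drawn, O7-C3 forms and C3-Br5 breaks.

How high should the barrier be? The forecaster reasoned that O7 was a fairly weak nucleophile. It thought that the charge was spread into the ring and stabilized further by the lactone and the pyrimidine. The forecaster expected the two flanking groups to hinder the approach to C3. All of this should raise the barrier, in the forecaster's view. What about the other partner? The forecaster judged C3 a good substitution centre. It reasoned that the ring would stabilize the flattened carbon at the saddle point. The forecaster thought bromide an excellent leaving group and expected the para fluorine to change little.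

And the lengths? The forecaster reasoned that a stabilized oxide would need appreciable departure of the leaving group before binding firmly. It expected a stretched C3-Br5 in the transition structure, and it expected O7-C3 to be long there.

Now the calculation. The origin of energies and structures is OrbMol v2, a neural network potential. The zero is the partners' complex, with gas-phase electronic energy, save where noted.

So how high is it? This step has a barrier of 18.8 kcal/mol. The blind forecast of 13.0 kcal/mol for the barrier lies 5.8 kcal/mol under the calculated value. The barrier belongs to one starting conformer.

What does the saddle point look like? Bond orders (Wiberg) and charges are those of GFN2-xTB. You find O7-C3 with a bond order of 0.40 at the saddle and C3-Br5 with a bond order of 0.36, beside C2-O7 with a bond order of 1.29. The three atoms of the displacement stand with O7-C3-Br5 at 165° at the transition state. And the charge? The substrate has given up charge at the saddle point, and the fluorobenzyl bromide has taken up charge at the saddle point.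

How long are the two changing bonds? Take C3-Br5 at 1.98 Å at the path's reactant end, and set beside it C3-Br5 at 2.62 Å at the transition state. The guess of 2.38 Å for C3-Br5 is 0.24 Å shorter than the calculated value. Then look at the other bond, with O7-C3 of length 1.45 Å at the path's product end and O7-C3 at 1.93 Å at the transition state. The forecast of 2.03 Å for O7-C3 is 0.10 Å longer than the calculated value. The potential aims to copy ωB97M-V/def2-TZVPD.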